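I write the step down. `c1cc(ccc1F)/[N:10]=[CH:11]/[C@H](NC(=O)C)CC(=O)O.C1[C:4](=[CH:7]COC1)[N:3]1[C@H]([C:5]([OH:9])=O)CCC1>>[C@H:11]([C@H:7]1COCC/[C:4]1=[N+:3]1\CCC[C@H]1[C:5]([O-:9])=O)([C@@H](CC(=O)O)NC(C)=O)[NH:10]c1ccc(F)cc1`

C11-C7 has to form. N10-H9 has to form. H9-O9 has to break. In the reactants H9 is bonded to O9, in the acid group on the proline ring; in the product the former H9 is bonded to N10, the nitrogen that bears the fluorophenyl ring. What happens here is an addition of a proline enamine to an imine.

C4-C7 turns into a single bond. N3-C4 becomes a double bond. C11-N10 turns into a single bond. The product as drawn has a formal positive charge on N3 and a formal negative charge on O9. C7 is a ring carbon of the pyranone proline enamine, and C11 is the imine carbon of the substrate.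

I have three things open. How high is the saddle point? What does the kind of energy do to that height? From which zero do I count it?

I fix one convention: energies are gas-phase electronic energy, measured from the isolated molecules, except where stated. The origin of the geometries and energies is OrbMol v2, a neural network potential.

I take the bare number now. The calculation gives this step a barrier that comes to 11.5 kcal/mol in electronic energy above the separate molecules. The barrier comes from a single starting conformer.

Now I change the kind of energy. The next kind I have is free energy, with low modes treated after Grimme. That treatment counts each vibration as something between an oscillator and a free rotor, and the softer the vibration, the closer to the rotor. With it this step carries a barrier that comes to 26.3 kcal/mol in free energy (1 atm, 298 K, low modes after Grimme) above the separate molecules. Free energy instead of electronic energy lifts the barrier from the separated molecules by 14.8 kcal/mol.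

Now the zero. Two molecules react here, so a barrier has two zeros to choose from. I return to electronic energy and count again: the step shows a barrier that comes to 24.8 kcal/mol in electronic energy above the complex of both partners. From the complex of the two partners the electronic barrier is 13.3 kcal/mol higher than from the separated molecules. In free energy the same saddle point carries a barrier that comes to 24.2 kcal/mol in free energy above the complex of the two partners.

What remains is where the step leads. This step has a reaction energy that comes to -0.4 kcal/mol in electronic energy between the minima at either end (the zero here is the complex, not the separate molecules). The potential was trained to match ωB97M-V/def2-TZVPD. To agree with DFT on similar steps, the energy of the saddle point was lowered by three tenths of a kcal/mol. The electronic energies include no zero-point energy, while a hydrogen moves in this step. Not drawn is a hydrogen bond at the start, from a hydroxyl hydrogen of the substrate to a carbonyl oxygen of the pyranone proline enamine.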